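Which bonds have to be made and broken in `CS[CH:2]=[C:5]=O.C1CO[CH:3]=[CH:8]C1>>CS[C@@H:2]1[C:5](=O)[C@H:8]2CCCO[C@@H:3]12`, and what stands on each side of the arrow?

C2-C3 forms and C5-C8 forms as new bonds, while C2-C5 drops to a single bond and C8-C3 drops to a single bond. As drawn, from left to right, this step is a [2+2] cycloaddition of a ketene with an alkene to a cyclobutanone.

Take the left side one molecule at a time. In the ketene, C5 is joined by double bonds to C2 and to oxygen, and C2 bears one hydrogen and a sulfur atom that carries a methyl group. The alkene is a six-membered ring of five carbons and one oxygen, with one double bond in the ring. In that ring, C3 bears one hydrogen and the ring oxygen, and C8 bears one hydrogen and a ring methylene group.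

The product has two rings that share one bond: a four-membered ring and a six-membered ring that holds the oxygen. The shared bond is C8-C3. C5 is the ketone carbon, bonded to C2 and C8. C2 bears the sulfur atom and one hydrogen, and it is bonded to C3, which bears the ring oxygen and one hydrogen. C8 bears one hydrogen and the ring methylene group. C2, C3 and C8 are stereocentres as drawn.

The energies are electronic, in the gas phase; each reaction energy is taken between the separate, relaxed molecules of the two sides; the two levels differ in how the energy is computed, not in the structures: the geometries are those of B3LYP-D3(BJ)/def2-SVP. At B3LYP-D3(BJ)/def2-SVP this step's reaction energy is -24.1 kcal/mol; at B3LYP-D3(BJ)/def2-TZVP it is -17.1 kcal/mol: a shift of +7.0 kcal/mol. Among the 85 steps counted for this class, the same change of level shifts the reaction energy by +6.3 kcal/mol in the median, by +5.6 kcal/mol to +7.1 kcal/mol in eight of ten; this step, one of those counted, lies inside that span. As to a further step of the class, the reaction energy at B3LYP-D3(BJ)/def2-TZVP is estimated as the one at B3LYP-D3(BJ)/def2-SVP plus 6.3 kcal/mol, with a margin of 0.8 kcal/mol (how far that span reaches from its median); such a margin covers the move from one level to the other and says nothing of the error left at the second. Worked on this step, -24.1 kcal/mol plus 6.3 kcal/mol makes -17.8 kcal/mol; the value computed at B3LYP-D3(BJ)/def2-TZVP is -17.1 kcal/mol; the two values lie 0.7 kcal/mol apart, inside the margin. With the geometries unchanged, a better level, ωB97M-V/def2-TZVP, gives this step a reaction energy of -24.5 kcal/mol.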